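Notes for later, on one step: `CN(C)C(=O)[C@@:6]1(C(F)(F)F)[CH2:8][C:7](=O)[O:9]1>>CN(C)C(=O)[C:6](C(F)(F)F)=[O:9].O=[C:7]=[CH2:8]`.

The forecaster pictured a four-membered lactone ring that would split straight across into two two-atom fragments. The step drawn here, read from left to right, is a [2+2] cycloreversion of a beta-lactone to a ketene and a carbonyl compound.

Reading the drawing before anything else. The ring runs C6, C8, C7, O9. C6 carries the trifluoromethyl group and the dimethylamide carbonyl, C7 carries the ring carbonyl oxygen, and C8 is a bare methylene between C6 and C7. On the right of the arrow, C6 keeps both of its groups and has O9 as a carbonyl oxygen, while C7 and C8 leave as ketene, with C8 as the methylene end. So C8-C6 and O9-C7 break, C8-C7 rises to a double bond, and C6-O9 rises to a double bond.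

The forecaster reasoned that the only return would be those double bonds. It argued that losing two ring bonds would cost dearly, and that the ketene would be a poor energy sink. The forecaster concluded that the barrier should reflect those costs.

The look of the saddle point came next in its reasoning. The forecaster argued that the rigid four-membered geometry would force both ring bonds to stretch before the new double bonds could develop. It concluded that the transition state should be central, with both fragments recognisable and neither double bond complete.

For the lengths, the forecaster reasoned that C8-C6 would be the longer and weaker ring bond, so it should be the more elongated one in absolute distance. O9-C7 was expected to be the shorter of the two at the saddle point.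

Now the calculation, with the geometry up front and the energy saved for the end. For the carbon-carbon ring bond, the optimised structures have C8-C6 measuring 1.54 Å at the reactant end of the path and C8-C6 measuring 1.76 Å at the transition state. The forecast of 2.15 Å for C8-C6 is 0.39 Å longer than the calculated value.

On the oxygen side of the ring, the geometry optimisation leaves O9-C7 measuring 1.39 Å at the reactant end of the path, then O9-C7 measuring 2.40 Å at the transition state. The forecast of 1.85 Å for O9-C7 is 0.55 Å shorter than the calculated value.

Next, the motion at the saddle point, which has a single imaginary frequency of 518i cm-1. Of the stretching of the two breaking bonds in the imaginary mode, C8-C6 makes up 45%, and of the stretching of the two breaking bonds in the imaginary mode, O9-C7 makes up 55%.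

A note on terms, for the electronic side of the structure: by bond order is meant the Wiberg bond order in the IAO basis, by charge the IAO charge, at B3LYP-D3(BJ)/def2-SVP. The saddle point carries a bond order of 0.62 for C8-C6 at the transition state and a bond order of 0.11 for O9-C7. For the two bonds drawn double in the fragments, the same structure has a bond order of 1.26 for C8-C7 and a bond order of 1.34 for C6-O9. C8-C6 has made 37% of its change in bond order, and O9-C7 has made 89% of its change in bond order. The two breaking bonds have made 63% of their change in bond order on average. The blind forecast that the transition state would be central does not hold: the saddle point is late.

As for the course of the path, the path has a single stage, and along the path C8-C6 lags behind O9-C7.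

Worth writing down for the two ends of the carbon-oxygen ring bond: the calculation puts -0.37 e on O9 at the reactant end of the path and -0.64 e on O9 at the transition state. Its partner atom carries 0.53 e on C7 at the reactant end of the path and 0.59 e on C7 at the transition state.

Now the energy. Energies are given in electronic energy at ωB97X-D/def2-SVP//B3LYP-D3(BJ)/def2-SVP in the gas phase, unless something else is named, and a barrier is counted from the minimum at the reactant end of the path. The split into the two fragments comes with a reaction energy in electronic energy between the minima at the two ends of the path at ωB97X-D/def2-SVP//B3LYP-D3(BJ)/def2-SVP in the gas phase that comes to 37.6 kcal/mol. The climb to the saddle point comes out as a barrier in electronic energy above the minimum at the reactant end of the path at ωB97X-D/def2-SVP//B3LYP-D3(BJ)/def2-SVP in the gas phase that comes to 57.7 kcal/mol. The blind forecast of 48.0 kcal/mol for the barrier in electronic energy above the minimum at the reactant end of the path at ωB97X-D/def2-SVP//B3LYP-D3(BJ)/def2-SVP in the gas phase lies 9.7 kcal/mol under the calculated value.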